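Could you take me through this step, `COc1ccc(-c2ccc[n:6]c2)cc1.[CH2:1]1[O:9][O:3]1>>COc1ccc(-c2ccc[n+:6]([O-:9])c2)cc1.[CH2:1]=[O:3]`, and tell me how high its barrier is and what margin to keep on a further step of the class?

N6-O9 has to be made, and O9-O3 and O9-C1 have to be broken. The step drawn here, read from left to right, is an oxidation of a pyridine at nitrogen to its N-oxide by a dioxirane. Take the two partners one at a time. The pyridine, `COc1ccc(-c2ccc[n:6]c2)cc1`, is a six-membered ring with one nitrogen, N6, which bears no substituent and no formal charge. The ring's one substituent stands on the carbon separated from N6 by a single ring carbon: a benzene ring, joined there by a carbon-carbon single bond and carrying a methoxy group para to that link. The dioxirane, `[CH2:1]1[O:9][O:3]1`, is a three-membered ring of C1, O9 and O3. C1 is a methylene carbon with two hydrogens, bonded to both oxygens; the two oxygens are bonded to each other, and neither carries a formal charge. O9 is the atom that is transferred to the pyridine, while O3 remains bonded to C1. In `COc1ccc(-c2ccc[n+:6]([O-:9])c2)cc1`, the new N6-O9 bond joins a nitrogen with a formal positive charge to an oxygen with a formal negative charge. In the second product, `[CH2:1]=[O:3]`, the three-membered ring is gone and O3-C1 rises to a double bond.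

B3LYP-D3(BJ)/def2-SVP for energies, geometries and harmonic frequencies alike, ideal gases at 298.15 K and 1 atm each; in this class two molecules meet at the saddle point, and barriers count from the separated molecules. A Gibbs free energy of activation adds to the electronic barrier the changes in zero-point energy, thermal enthalpy and, times minus the temperature, entropy. This step's barrier is 8.9 kcal/mol in electronic energy and 19.1 kcal/mol in free energy: a correction of +10.2 kcal/mol. Two molecules become one unit at the saddle point, so free motion turns into vibration: the entropy term alone comes to +10.3 kcal/mol. A median correction of +11.9 kcal/mol comes from 33 counted steps of the class; the range +9.9 kcal/mol to +12.5 kcal/mol covers four of five; the step told here lies inside that range. Expect a further step's barrier in free energy to be its electronic barrier plus 11.9 kcal/mol, with a margin of 2.0 kcal/mol, as in at least four of five counted steps of the class. Applied here the rule yields 20.8 kcal/mol, the calculation 19.1 kcal/mol; that leaves 1.7 kcal/mol, which is inside the margin.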